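`C[C:4](=O)[O:2]/[CH:1]=[CH:3]\[C:5](c1ccc(F)cc1)=[O:6]`

The acetyl group on O2 and the ketone next to C3 stand out in `C[C:4](=O)[O:2]/[CH:1]=[CH:3]\[C:5](c1ccc(F)cc1)=[O:6]>>C[C:4](=O)[O:6]/[C:5](c1ccc(F)cc1)=[CH:3]\[CH:1]=[O:2]`. The acetyl carbon, C4, carries a methyl group and a carbonyl oxygen, and its remaining bond goes to O2. O2 sits on C1, a vinyl carbon with one hydrogen. C1 is double-bonded to C3, a second vinyl carbon with one hydrogen, and C3 is joined to the ketone carbon C5. C5 carries the carbonyl oxygen O6 and a phenyl ring with a fluorine para to the point of attachment. The reactant is an enol acetate with an aryl ketone on the other end of its carbon-carbon double bond. In this step the acetyl group moves from one oxygen to the other: O6-C4 forms and O2-C4 breaks. In the same step, O6-C5 drops to a single bond, C5-C3 rises to a double bond, C3-C1 drops to a single bond and C1-O2 rises to a double bond. The product is new at both ends of the chain: C1 is now an aldehyde carbon with O2 as its carbonyl oxygen, and C5 is now a vinyl carbon bearing the acetate through O6.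

Of this reaction's class 35 reactions are computed by us and summarised on a card (the numbers of one class's reactions, counted together); each is, as drawn, a 1,5-shift of an acyl group between the two oxygens of an enol ester of a 1,3-dicarbonyl compound; all of them start from an enol formate, acetate or other ester formed at the acetyl group of a 1,3-diketone, or an enol acetate formed at the formyl group of a 3-oxoaldehyde; their size: 14 to 23 non-hydrogen atoms in all. A barrier counts from the minimum at the reactant end of the path; all energies are electronic, at ωB97M-V/def2-TZVP//B3LYP-D3(BJ)/def2-SVP in the gas phase. With 14.5 kcal/mol as their median, eight of ten of the card's barriers fall between 12.4 kcal/mol and 16.6 kcal/mol. As an estimate for a member left out, the median of the others has a mean absolute error of 1.1 kcal/mol; for 77% of the members it lies within two kcal/mol. Left out in its turn, this reaction is given 14.5 kcal/mol. This reaction's calculated barrier is 14.6 kcal/mol. The range of eight in ten of the card's barriers has this one inside it. The estimate is 0.1 kcal/mol too low; this miss is smaller than the card's mean error, 1.1 kcal/mol. At the saddle point, O6-C4 measures 1.67 Å to 1.78 Å in eight of ten of the card's reactions, 1.75 Å by the card's estimate and 1.76 Å in the calculation; O2-C4 measures 1.68 Å to 1.80 Å in eight of ten of the card's reactions, 1.76 Å by the card's estimate and 1.77 Å in the calculation.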